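`COC[N:3]=[N+:7]=[N-:9].CC[C:6](C)=[CH2:8]`

The reacting atoms form a ring of five atoms: N3, N7 and N9 of the azide, and C6 and C8 of the alkene. The azide is methoxymethyl azide, `COC[N:3]=[N+:7]=[N-:9]`. Its chain of three nitrogens runs from N3, which carries the methoxymethyl group, through the central N7, which bears the formal positive charge as drawn, to the terminal N9, which bears the formal negative charge and has no substituent. A methylene carbon links N3 to the oxygen of the group, and that oxygen carries a methyl group. The alkene, `CC[C:6](C)=[CH2:8]`, has its double bond between C6 and C8. C8 is a terminal methylene with two hydrogens; C6 has no hydrogen and carries a methyl group and an ethyl group.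

The whole change is one step, `COC[N:3]=[N+:7]=[N-:9].CC[C:6](C)=[CH2:8]>>CC[C@:6]1(C)[N:3](COC)[N:7]=[N:9][CH2:8]1`. Two bonds form in this step: N3-C6, between the substituted nitrogen and the substituted carbon, and N9-C8, between the unsubstituted nitrogen end and the methylene end of the alkene. N3-N7 drops to a single bond, and C6-C8 drops to a single bond.

The product, `CC[C@:6]1(C)[N:3](COC)[N:7]=[N:9][CH2:8]1`, is a triazoline, a ring of three nitrogens and two carbons, with no formal charges as drawn. The ring holds a double bond between N7 and N9. The methoxymethyl group stays on N3, which is now a ring nitrogen bonded to N7 and C6. C8 is a ring methylene between N9 and C6. The methyl and ethyl groups stay on C6, which now carries four different groups and is a stereocentre, drawn in one configuration.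

A card of this reaction's class is counted over 47 reactions that we have computed ourselves, each with a path that joins its two ends; each is, as drawn, a 1,3-dipolar cycloaddition of an azide to an alkene; all of them are computed here along the path that bonds the substituted carbon of the alkene to the substituted nitrogen of the azide, and pair an azide with a 1,1-disubstituted alkene. The level is ωB97M-V/def2-TZVP//B3LYP-D3(BJ)/def2-SVP in the gas phase, the energies are electronic, and a barrier counts from the separated molecules. On the card the middle eight tenths of the barriers run from 16.1 kcal/mol to 21.1 kcal/mol, around a median of 18.1 kcal/mol. Tried on its own members, each left out in turn, the median of the others misses the calculated barrier by 2.1 kcal/mol on the mean; 57% of these estimates lie within two kcal/mol. The card's estimate for this reaction, made without it, comes to 18.1 kcal/mol. Its calculated barrier is 20.8 kcal/mol. This barrier lies inside the span in which eight of ten of the card's barriers lie. The estimate came out 2.7 kcal/mol too low, a miss larger than the card's mean error of 2.1 kcal/mol. At the saddle point, for N3-C6 eight of ten of the card's reactions have 2.15 Å to 2.27 Å, the card estimates 2.20 Å, and the calculation gives 2.23 Å; for N9-C8 eight of ten of the card's reactions have 1.99 Å to 2.12 Å, the card estimates 2.06 Å, and the calculation gives 2.13 Å. As judged by how far its bonds have changed, the saddle point is early.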